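Question: how high is the barrier of the step `O=C1CC[N+:3](=[CH2:4])[N-:1]1.COC(OC)[CH:2]=[CH2:6]>>COC(OC)[C@@H:2]1[N:1]2C(=O)CC[N:3]2[CH2:4][CH2:6]1`, and which numbers can that word stand for?

The reactant `[CH2:4]=[N+:3]1CCC(=O)[N-:1]1` is a five-membered ring with a carbonyl group and two adjacent nitrogens. N1 bears the formal negative charge and sits next to the carbonyl carbon, while N3 bears the formal positive charge and is double-bonded to the methylene carbon C4. The reactant `[CH2:6]=[CH:2]C(OC)OC` carries the dimethoxymethyl group on C2, and C6 is its unsubstituted alkene end. Two bonds form, C4-C6 and N1-C2. C4-N3 drops to a single bond, and C6-C2 drops to a single bond. The step drawn here, read from left to right, is a 1,3-dipolar cycloaddition of an azomethine imine to an alkene. The transition state in question has the endo shape.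

The forecaster reasoned that the carbonyl group tied up the charge on N1 and that the dipole was fairly stabilized, so the reaction should be moderately activated. The forecaster judged the dimethoxymethyl group to be no strong activating group, so the barrier should stand a little above that of a well-matched alkene. The forecaster expected the trade of the carbon-carbon pi bond and the carbon-nitrogen pi bond for two new sigma bonds to make the step strongly exothermic, and it reasoned that the loss of delocalization in the dipole would trim the gain.

For the energies, energies are given in electronic energy at ωB97M-V/def2-TZVP//B3LYP-D3(BJ)/def2-SVP in the gas phase and a barrier is counted from the separated molecules, unless something else is named. The calculation arrives at a barrier that comes to 5.1 kcal/mol in electronic energy above the separated molecules at ωB97M-V/def2-TZVP//B3LYP-D3(BJ)/def2-SVP in the gas phase. On the height of this saddle point, the blind forecast of 21.0 kcal/mol for the barrier in electronic energy above the separated molecules at ωB97M-V/def2-TZVP//B3LYP-D3(BJ)/def2-SVP in the gas phase was 15.9 kcal/mol too high.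

The next kind of energy brings a barrier that comes to 7.4 kcal/mol in electronic energy with zero-point energy above the separated molecules at ωB97M-V/def2-TZVP//B3LYP-D3(BJ)/def2-SVP in the gas phase. After that stands a barrier that comes to 6.5 kcal/mol in enthalpy above the separated molecules at ωB97M-V/def2-TZVP//B3LYP-D3(BJ)/def2-SVP in the gas phase. The step to free energy brings a barrier that comes to 22.5 kcal/mol in free energy (harmonic, 1 atm) above the separated molecules at ωB97M-V/def2-TZVP//B3LYP-D3(BJ)/def2-SVP in the gas phase. The treatment of the low modes then gives a barrier that comes to 22.2 kcal/mol in free energy (low modes after Grimme, 1 atm) above the separated molecules at ωB97M-V/def2-TZVP//B3LYP-D3(BJ)/def2-SVP in the gas phase. The standard state of a free energy for a dissolved species is a fixed concentration, unit molarity, in place of a fixed gas pressure. On that footing the saddle point stands at a barrier that comes to 20.6 kcal/mol in free energy (harmonic, 1 M) above the separated molecules at ωB97M-V/def2-TZVP//B3LYP-D3(BJ)/def2-SVP in the gas phase. Its partner with the other treatment of the low modes is a barrier that comes to 20.3 kcal/mol in free energy (low modes after Grimme, 1 M) above the separated molecules at ωB97M-V/def2-TZVP//B3LYP-D3(BJ)/def2-SVP in the gas phase.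

The count can also start from the minimum that the two partners form on meeting. From there the calculation has a barrier that comes to 14.1 kcal/mol in electronic energy above the complex of the two partners at ωB97M-V/def2-TZVP//B3LYP-D3(BJ)/def2-SVP in the gas phase. The same zero in free energy yields a barrier that comes to 17.2 kcal/mol in free energy (harmonic, 1 M) above the complex of the two partners at ωB97M-V/def2-TZVP//B3LYP-D3(BJ)/def2-SVP in the gas phase. Counted from the complex of the two partners the barrier in electronic energy at B3LYP-D3(BJ)/def2-SVP in the gas phase is 11.5 kcal/mol higher than counted from the separated molecules. One caution: in a basis of this size each partner borrows the other's basis functions once the two are close, which lowers the complex and the transition state by a few kcal/mol against the separated molecules (basis-set superposition).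

The step carries a -49.0 kcal/mol reaction energy in electronic energy between the separate, relaxed molecules of the two sides at ωB97M-V/def2-TZVP//B3LYP-D3(BJ)/def2-SVP in the gas phase. The path carries a -35.2 kcal/mol reaction energy in electronic energy between the minima at the two ends of the path at ωB97M-V/def2-TZVP//B3LYP-D3(BJ)/def2-SVP in the gas phase. Beside it stands a -32.2 kcal/mol reaction energy in electronic energy between the minima at the two ends of the path at B3LYP-D3(BJ)/def2-SVP in the gas phase. The blind forecast of -35.0 kcal/mol for the reaction energy in electronic energy between the separate, relaxed molecules of the two sides at ωB97M-V/def2-TZVP//B3LYP-D3(BJ)/def2-SVP in the gas phase was 14.0 kcal/mol too high.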